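Let us begin with what the forecaster could see and what it could not. It had the structures, the list of bonds that change, the level, the medium and the question, and it had no number from any calculation. So we put the same thing on the board: `C[CH:8]=[CH2:1].[H]/N=C(/N)[N:9]([NH2:6])[CH3:7]>>[H]/N=C(N)\[N:9]=[N:6]\[H].C[CH:8]([CH3:1])[CH3:7]`. Partner A is `[H]/N=C(/N)[N:9]([CH3:7])[NH2:6]`, which bears H6, N6, C7 and N9, and partner B is `[CH2:1]=[CH:8]C`, which bears C1 and C8.

Reading the drawing, we see that N9 holds the methyl carbon C7 and is bonded to N6, and that N6 holds H6. Two things travel in this step, a hydrogen and a methyl group. C1-H6 forms and C8-C7 forms, while H6-N6 breaks and C7-N9 breaks. C8-C1 drops to a single bond, and N9-N6 rises to a double bond. That puts six atoms in the reacting ring: C1, C8, C7, N9, N6 and H6.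

Now the forecaster's line of thought. The forecaster reasoned that moving C7 would be the hard part of the step. A hydrogen should bridge two centres easily in a cyclic array. A saturated carbon would have to pass through an arrangement with poor overlap over a long distance. It expected a barrier well above that of a plain hydrogen transfer. The forecaster expected H6-N6 to be stretched at the transition state. It expected C8-C7 to be still long there, since carbon transfer should go through an open geometry. The forecaster judged the forming and breaking events to be balanced, and it concluded that the transition state would be central.

Now we turn to the calculation. Unless something else is named, an energy here is an electronic energy at ωB97M-V/def2-TZVP on geometries from B3LYP-D3(BJ)/def2-SVP in the gas phase, and a barrier is counted from the complex of the two partners. Let us take the frontier orbitals of the two molecules to start with: the gap from the HOMO of partner A to the LUMO of partner B at B3LYP-D3(BJ)/def2-SVP, 6.3 eV, is smaller than the gap from the HOMO of partner B to the LUMO of partner A at B3LYP-D3(BJ)/def2-SVP, 8.0 eV. For the two ends of the step we have a reaction energy in electronic energy between the minima at the two ends of the path at ωB97M-V/def2-TZVP//B3LYP-D3(BJ)/def2-SVP in the gas phase that comes to -5.8 kcal/mol. What does each partner pay in shape? The electronic distortion energy of partner B at B3LYP-D3(BJ)/def2-SVP in the gas phase, 22.5 kcal/mol, is smaller than that of partner A, 103.9 kcal/mol. Beside it stands an electronic interaction energy of -47.2 kcal/mol between the two distorted partners at the transition state at B3LYP-D3(BJ)/def2-SVP in the gas phase. The climb itself comes out as a barrier of 95.6 kcal/mol in electronic energy above the complex of the two partners at ωB97M-V/def2-TZVP//B3LYP-D3(BJ)/def2-SVP in the gas phase. The blind forecast of 43.0 kcal/mol for the barrier in electronic energy above the complex of the two partners at ωB97M-V/def2-TZVP//B3LYP-D3(BJ)/def2-SVP in the gas phase came out 52.6 kcal/mol too low.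

Let us go round the ring, starting with the bond that H6 leaves. It begins with an H6-N6 distance of 1.03 Å at the reactant end of the path and stands at an H6-N6 distance of 1.52 Å at the transition state. The forecast of 1.30 Å for H6-N6 came out 0.22 Å too short. On the receiving carbon we find a C1-H6 distance of 1.21 Å, on its way to a C1-H6 distance of 1.10 Å at the product end of the path. The methyl carbon starts from a C7-N9 distance of 1.45 Å at the reactant end of the path and reaches a C7-N9 distance of 2.15 Å at the transition state. The new carbon-carbon bond is headed for a C8-C7 distance of 1.53 Å at the product end of the path, and the optimised saddle point has a C8-C7 distance of 2.41 Å at the transition state. The forecast of 2.20 Å for C8-C7 came out 0.21 Å too short.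

How far has each bond come, and where does the charge sit? Charges are IAO charges and bond orders are Wiberg bond orders in the IAO basis, at B3LYP-D3(BJ)/def2-SVP. The travelling hydrogen carries a charge of 0.23 e on H6 at the reactant end of the path and then a charge of 0.17 e on H6 at the transition state. The methyl carbon carries a charge of -0.28 e on C7 at the reactant end of the path and then a charge of -0.43 e on C7 at the transition state. On the bonds, the bond order of C8-C7 at the transition state, 0.40, is smaller than that of C1-H6, 0.64, and the bond order of C7-N9 at the transition state, 0.41, is larger than that of H6-N6, 0.27. The other two bonds that change carry a bond order of 1.52 for N9-N6 at the transition state and a bond order of 1.27 for C8-C1. On the course of the path, the path runs in one stage. H6-N6 has covered 70% of the way to its product bond order at the transition state, and C1-H6 has covered 67% of the way to its product bond order. C7-N9 has covered 59% of the way to its product bond order, and C8-C7 has covered 39% of the way to its product bond order. The four forming and breaking bonds have made 59% of their change in bond order on average. The blind forecast that the transition state would be central holds: the saddle point is central.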